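How does the step `COc1cccc([N+:2](=[CH2:9])[CH-:7]/[CH:1]=[CH:10]\[CH3:6])c1>>COc1cccc([N:2]([CH3:9])/[CH:7]=[CH:1]\[CH:10]=[CH2:6])c1` run, and how high is its barrier?

Let us begin with what the drawing shows. N2 carries the benzene ring, which has a methoxy group meta to it, and N2 bears a formal positive charge. C9 is a methylene group double-bonded to N2. C7, on the other side of N2, bears the formal negative charge. From C7 a chain runs through C1 and C10 to C6, a methyl group, and H6 is one of its hydrogens. The step drawn here, read from left to right, is a [1,6] shift of hydrogen from a methyl group, cis to the dipole on the far carbon of the vinyl group, to the methylene end of a vinyl azomethine ylide, giving an N-methyl-1-aminodiene.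

Now read the two sides against each other. H6-C6 breaks and H6-C9 forms, and C9 becomes the carbon of a methyl group on N2. In the drawing, C6-C10 rises to a double bond and C1-C7 rises to a double bond, while C10-C1 drops to a single bond and N2-C9 drops to a single bond.

That leaves three things open. How far is H6 from each carbon at the transition state? Has one of its two bonds come further than the other? Does H6 carry a charge with it as it moves?

H6 starts out on C6, with H6-C6 measuring 1.12 Å at the reactant end of the path. The saddle point shows 1.56 Å for H6-C9 and 1.25 Å for H6-C6 at the transition state. On the product side the new bond stands at H6-C9 measuring 1.10 Å at the product end of the path.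

For the second question we need bond orders. The charges are IAO charges and the bond orders are of Wiberg's kind, in the IAO basis, at B3LYP-D3(BJ)/def2-SVP. The transition state has an H6-C9 bond order of 0.31 at the transition state and an H6-C6 bond order of 0.62. Counted as progress, H6-C9 has made 28% of its change in bond order, and H6-C6 has made 30% of its change in bond order. H6-C6 and H6-C9 are about equally far along at the transition state.

Where does that place the saddle point on the path? This is an early transition state, and along the path the bonds change in one stage.

As for the moving hydrogen, the calculation has H6 with a charge of 0.13 e at the reactant end of the path and H6 with a charge of 0.13 e at the transition state.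

Now for the height of the climb, which was your other question. Unless the sentence names something else, read every energy as electronic energy with zero-point energy at ωB97M-V/def2-TZVP on geometries from B3LYP-D3(BJ)/def2-SVP in the gas phase and every barrier as measured from the minimum at the reactant end of the path. In the calculation, on the geometries optimised at B3LYP-D3(BJ)/def2-SVP, the saddle point's and those of the minima on both sides, the barrier in electronic energy with zero-point energy above the minimum at the reactant end of the path in the gas phase comes to 1.1 kcal/mol at B3LYP-D3(BJ)/def2-SVP, 1.3 kcal/mol at B3LYP-D3(BJ)/6-31G(d), -0.3 kcal/mol at PBE0-D3(BJ)/def2-SVP, 1.0 kcal/mol at PBE0-D3(BJ)/def2-TZVP and 3.5 kcal/mol at ωB97M-V/def2-TZVP.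

And where does the step end? It closes with a reaction energy of -28.4 kcal/mol in electronic energy with zero-point energy between the minima at the two ends of the path at ωB97M-V/def2-TZVP//B3LYP-D3(BJ)/def2-SVP in the gas phase.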